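This case begins with what the forecaster had in front of it: the structures, the bonds that change, the level, the medium and the question asked. Every number of the calculation lay out of its sight. The reaction as drawn is `FC(F)[CH2:8][OH:3].C[C:7](COC(F)(F)F)=[O:4]>>FC(F)[CH:8]=[O:3].C[C@@H:7](COC(F)(F)F)[OH:4]`.

As drawn, from left to right, this step is an uncatalysed transfer of two hydrogens from an alcohol to a carbonyl group. Partner A is `[OH:3][CH2:8]C(F)F`, which bears O3, H3, H8 and C8, and partner B is `C[C:7](=[O:4])COC(F)(F)F`, which bears O4 and C7. In partner A, C8 bears the difluoromethyl group, O3 with its hydrogen H3, and H8. In partner B, C7 is the carbonyl carbon, double-bonded to O4, and it carries a methyl group and a trifluoromethoxymethyl arm. The products are the aldehyde `[O:3]=[CH:8]C(F)F` and the alcohol `C[C@H:7]([OH:4])COC(F)(F)F`. Read off the drawing, H8 passes from C8 to C7, and H3 passes from O3 to O4. H8-C8 and O3-H3 break, H8-C7 and H3-O4 form, C8-O3 rises to a double bond, and C7-O4 drops to a single bond.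

The forecaster reasoned first about the height of the barrier. It argued that nothing would polarise the carbonyl group or organise the two oxygens in the absence of a metal centre or an acid. The forecaster judged that the difluoromethyl group would make H8 a poorer hydride donor. The forecaster thought that this group would also destabilise the aldehyde and make the step somewhat uphill. The trifluoromethoxymethyl arm should make C7 a better hydride acceptor and compensate in part. The forecaster concluded that the uphill character would raise the barrier slightly above the range it assumed for a neutral double hydrogen transfer.

The forecaster then turned to the geometry. It expected H3 to sit a little closer to O4 than midway, because the oxygens would lie close together and a light proton would move in a shallow potential. H8 should stand near the midpoint between the two carbons, with a slightly stretched forming bond to C7. The forecaster reasoned that an uphill step with nearly symmetric bond changes should place the transition state near the middle of the path, and it called that central.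

Now the calculation. For all that comes next, the level is ωB97M-V/def2-TZVP//B3LYP-D3(BJ)/def2-SVP in the gas phase, the energies are given in free energy (low modes after Grimme, 1 atm) and a barrier is counted from the complex of the two partners, unless something else is named. The climb to the saddle point is the opening question. On the geometries optimised at B3LYP-D3(BJ)/def2-SVP, the saddle point's and those of the minima on both sides, the barrier in free energy (low modes after Grimme, 1 atm) above the complex of the two partners in the gas phase comes to 31.8 kcal/mol at B3LYP-D3(BJ)/def2-SVP, 35.4 kcal/mol at M06-2X/def2-TZVP, 36.7 kcal/mol at ωB97X-D/6-311+G(d,p), 34.2 kcal/mol at ωB97X-D/def2-SVP and 37.1 kcal/mol at ωB97M-V/def2-TZVP. The blind forecast of 41.0 kcal/mol for the barrier in free energy (low modes after Grimme, 1 atm) above the complex of the two partners at ωB97M-V/def2-TZVP//B3LYP-D3(BJ)/def2-SVP in the gas phase proved 3.9 kcal/mol too high. Across the whole step the calculation arrives at a reaction energy that comes to 12.0 kcal/mol between the minima at the two ends of the path, in free energy (low modes after Grimme, 1 atm) at ωB97M-V/def2-TZVP//B3LYP-D3(BJ)/def2-SVP in the gas phase.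

The saddle point itself has a single imaginary frequency of 1356i cm-1. On the carbon side of the transfer, the optimised structure has H8-C7 measuring 1.36 Å at the transition state. The forecast of 1.40 Å for H8-C7 proved 0.04 Å too long, which counts as a hit. The oxygen side of the transfer shows H3-O4 measuring 1.13 Å. The forecast of 1.15 Å for H3-O4 proved 0.02 Å too long, which counts as a hit. The two remaining partners in this exchange of hydrogens come out with H8-C8 measuring 1.33 Å and O3-H3 measuring 1.26 Å. The reactant end of the path has H8-C8 measuring 1.11 Å at the reactant end of the path and O3-H3 measuring 0.97 Å. The product end of the path has H8-C7 measuring 1.11 Å at the product end of the path and H3-O4 measuring 0.97 Å.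

What of the electrons? In the frontier orbitals of the separate molecules, the gap from the HOMO of partner A to the LUMO of partner B at B3LYP-D3(BJ)/def2-SVP, 6.9 eV, is smaller than the gap from the HOMO of partner B to the LUMO of partner A at B3LYP-D3(BJ)/def2-SVP, 8.7 eV. For the quantities at the saddle point, the charges are IAO charges and the bond orders are of Wiberg's kind, in the IAO basis, at B3LYP-D3(BJ)/def2-SVP. Between the two molecules, partner A has given up 0.16 e of charge at the transition state, and partner B has taken up 0.16 e of charge at the transition state. The two carbon-oxygen bonds there show a C8-O3 bond order of 1.35 at the transition state and a C7-O4 bond order of 1.27.

How far has each changing bond come? On the carbon side, H8-C7 has covered 47% of the way to its product bond order, and H8-C8 has covered 49% of the way to its product bond order. On the oxygen side, H3-O4 has covered 58% of the way to its product bond order, and O3-H3 has covered 57% of the way to its product bond order. For the course of the path, along the path the bonds change in one stage, and along the path H3-O4 and H8-C7 change together. On average the four forming and breaking bonds stand at 53% of their change in bond order at the transition state. The blind forecast that the transition state would be central holds: the transition state is central.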